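`CC(=O)[C:2]#[N+:8][N-:9]C.C[CH:7]=[O:4]`

An acetyl group sits on C2 and a methyl group on N9 of the nitrile imine `CC(=O)[C:2]#[N+:8][N-:9]C`, and a methyl group sits on C7 of the aldehyde `C[CH:7]=[O:4]`; the single product is drawn as `CC(=O)[C:2]1=[N:8][N:9](C)[C@@H:7](C)[O:4]1`.

As drawn, from left to right, this step is a 1,3-dipolar cycloaddition of a nitrile imine to a carbonyl group.

In the nitrile imine, the chain C2, N8, N9 carries a formal positive charge on the central N8 and a formal negative charge on the terminal N9, and the carbon end C2 has a triple bond to N8. The aldehyde brings C7 and O4, joined by a double bond. Two bonds are new on the product side: C2-O4 forms between the acetyl-bearing carbon and the aldehyde oxygen, and N9-C7 forms between the methyl-bearing nitrogen and the aldehyde carbon. No pair of atoms bonded in the reactants is parted in the product. O4-C7 drops to a single bond, and C2-N8, triple on the left, is a double bond on the right. The formal charges on N8 and N9 are absent from the product, which is neutral as drawn. The new bonds close a five-membered ring of C2, N8, N9, C7 and O4. C7 is drawn as a stereocentre in the product, with one configuration specified.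

Everything here is at B3LYP-D3(BJ)/def2-SVP in the gas phase, the geometries and harmonic frequencies too; both reaction energies are differences between the separate, relaxed molecules of the two sides, product side less reactant side; in this class two molecules become one. In electronic energy the reaction energy is -52.2 kcal/mol, with zero-point energy -46.9 kcal/mol: this step's correction comes to +5.3 kcal/mol. The correction is a change in zero-point energy, the energy that every vibration keeps even at absolute zero: where two molecules join, part of their translation and rotation turns into new vibrations, which add to the product side's zero-point energy. Over all 22,029 computed steps in which two molecules become one, whatever their class, none larger than 28 non-hydrogen atoms, the middle one of the corrections is +4.5 kcal/mol; four in five stay between +3.4 kcal/mol and +5.6 kcal/mol; without a class to go by, the estimate is the electronic reaction energy plus 4.5 kcal/mol, give or take 1.1 kcal/mol. That count is mostly of cycloadditions, though, and a whole class of any kind can lie outside its margin. Counting this class alone, 67 steps give a median correction of +5.2 kcal/mol, four in five between +4.2 kcal/mol and +6.3 kcal/mol; this step's own correction lies inside that range. With the class known, add 5.2 kcal/mol to a further step's electronic reaction energy to get the one with zero-point energy, with a margin of 1.1 kcal/mol, that range's farthest reach from its median; such a margin covers the correction alone and says nothing of how accurate either reaction energy is. Here the rule by the count of molecules yields -47.7 kcal/mol and the calculation -46.9 kcal/mol: a gap of 0.8 kcal/mol, inside that rule's margin of 1.1 kcal/mol. With the class's median instead, -52.2 kcal/mol plus 5.2 kcal/mol makes -47.0 kcal/mol, 0.1 kcal/mol away from the computed -46.9 kcal/mol, inside the class's margin of 1.1 kcal/mol; here the class's rule comes nearer.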